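`C[C:8](C)([CH:9]=O)[C@:4]1(C)C[C@@H:5]1C`

Two methyl groups and the formyl carbon C9 sit on C8 in the reactant of this step, drawn with its product as `C[C:8](C)([CH:9]=O)[C@:4]1(C)C[C@@H:5]1C>>C[C:8](C)=[C:4](C)C[C@H:5](C)[CH:9]=O`. By its class are meant the steps of two public data sets, computed anew, that share its pattern of bonds formed, broken and changed in order between the same elements. The remaining neighbour of C8 is C4, a carbon of a cyclopropane that bears a methyl group of its own. The ring consists of C4, C5 and one methylene carbon, and C5 carries a methyl group and a hydrogen. C4 and C8 are thus adjacent quaternary carbons, and the reactant is an aldehyde whose formyl group stands on the carbon next to the ring. It holds one carbon-oxygen double bond and no carbon-carbon double bond. C4 and C5 are drawn as stereocentres; C8, with its two methyl groups, is none.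

Four atoms take part: C4, C5, C8 and C9. Set side by side, the two structures show that C8-C9 breaks, C5-C9 forms, C4-C5 breaks and C4-C8 rises to a double bond. C8 and C5 are both bonded to C4 in the reactant, so the formyl group shifts between two atoms that stand one atom apart. At the saddle point the reacting atoms form a ring of four atoms.

The product `C[C:8](C)=[C:4](C)C[C@H:5](C)[CH:9]=O` is an open-chain aldehyde. New in it are a carbon-carbon double bond, with two methyl groups at C8 and a methyl group and the methylene carbon at C4, and a formyl group on C5, which also bears a hydrogen, a methyl group and that methylene carbon. Reactant and product are isomers, and the hydrogen of the formyl group stays on C9 on both sides as drawn.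

The geometries come from B3LYP-D3(BJ)/def2-SVP; the barriers, electronic energies in the gas phase, count from the minimum at the reactant end of the path. From B3LYP/def2-SVP to B3LYP-D3(BJ)/def2-SVP this step's barrier goes from 55.8 kcal/mol to 56.1 kcal/mol: by +0.3 kcal/mol. Over 413 steps of the class, computed alike, that change has a median of -0.5 kcal/mol; its middle eight tenths run from -1.3 kcal/mol to +0.1 kcal/mol: this step lies over the upper end of that span. A small median move, -0.5 kcal/mol: what counts on a next step of this class computed alike is the allowance, 0.8 kcal/mol around the barrier at B3LYP/def2-SVP with the median added: it held in eight of ten or more of these steps. This step's own sum, 55.3 kcal/mol, misses its barrier at B3LYP-D3(BJ)/def2-SVP by 0.8 kcal/mol: within the allowance; that allowance is the span's longer side: a step can lie beyond the nearer end of the span and within the allowance; without the median added the miss is 0.3 kcal/mol; this step is itself among the 413 steps counted.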